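What happens, bond by bond, in this reaction, and how high is the climb: `CC(=O)/[C:7](C)=[S+:9]/[O-:5].FC(F)(F)C[C:8]#[CH:4]>>CC(=O)[C@:7]1(C)[S:9][O:5][CH:4]=[C:8]1CC(F)(F)F`?

Begin with what has to be made and broken. Two bonds form, C7-C8 and O5-C4. The drawn product is a ring of five atoms that runs C7, S9, O5, C4, C8 and back to C7. C7-S9 drops to a single bond, and the triple bond C8-C4 becomes a double bond. The formal charges on S9 and O5 are gone in the product.

As drawn, from left to right, this step is a 1,3-dipolar cycloaddition of a sulfine (a thiocarbonyl oxide) to an alkyne. This sulfine has two forms, and this step starts from the one with the larger group on carbon across from the oxygen; its barrier and reaction energy count from that form alone.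

To keep the two molecules apart, note that partner A is `CC(=O)/[C:7](C)=[S+:9]/[O-:5]`, which bears O5, C7 and S9, and partner B is `[CH:4]#[C:8]CC(F)(F)F`, which bears C4 and C8. Now look at the groups on the reacting atoms. C7 carries a methyl group and an acetyl group. C8 carries a methylene group that leads to the trifluoromethyl group, and C4 keeps its hydrogen.

That leaves several open questions. Does the path pass through an intermediate? How long are the new bonds at the saddle point, and how far has each one come? Which partner gives electrons?

Take the path itself to begin with: the path runs in one stage. The optimised saddle point has C7-C8 at 2.33 Å and O5-C4 at 2.03 Å at the transition state. The finished ring has C7-C8 measuring 1.53 Å at the product end of the path and O5-C4 measuring 1.35 Å.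

For a finer measure of progress, we need a definition: the bond orders are of Wiberg's kind, in the IAO basis and the charges are IAO charges, at B3LYP-D3(BJ)/def2-SVP. Comparing the new bonds directly, the bond order of O5-C4 at the transition state, 0.36, is larger than that of C7-C8, 0.29. Measured against its own end point, C7-C8 has covered 30% of the way to its product bond order at the transition state, and O5-C4 has covered 33% of the way to its product bond order. Putting those two on one scale, at the transition state, O5-C4 and C7-C8 are about equally far along. Among the bonds already present, the structure shows a C7-S9 bond order of 1.28 at the transition state, a C8-C4 bond order of 2.45 and an S9-O5 bond order of 1.14. Where does this place the saddle point along the path? On average the two forming bonds stand at 31% of their change in bond order, and the saddle point is early.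

Next, the direction of electron flow. At the saddle point, partner B has given up 0.05 e of charge at the transition state, and partner A has taken up 0.05 e of charge at the transition state. Turning to the frontier orbitals, the gap from the HOMO of partner A to the LUMO of partner B at B3LYP-D3(BJ)/def2-SVP, 7.8 eV, is larger than the gap from the HOMO of partner B to the LUMO of partner A at B3LYP-D3(BJ)/def2-SVP, 4.8 eV.

Now for the energies: what follows is enthalpy at B3LYP-D3(BJ)/def2-TZVP on geometries from B3LYP-D3(BJ)/def2-SVP in the gas phase, with each barrier counted from the complex of the two partners, wherever nothing else is named. For the climb itself, the calculation gives a 28.4 kcal/mol barrier at B3LYP-D3(BJ)/def2-TZVP//B3LYP-D3(BJ)/def2-SVP in the gas phase, in enthalpy, above the complex of the two partners.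

What does it cost to bend each partner into its saddle-point shape? As computed, the electronic distortion energy of partner B at B3LYP-D3(BJ)/def2-SVP in the gas phase, 11.7 kcal/mol, is smaller than that of partner A, 16.5 kcal/mol. Once bent, the partners meet with an electronic interaction energy of -15.4 kcal/mol between the two distorted partners at the transition state at B3LYP-D3(BJ)/def2-SVP in the gas phase.

And where does the step end? The path closes with a reaction energy of -32.1 kcal/mol at B3LYP-D3(BJ)/def2-TZVP//B3LYP-D3(BJ)/def2-SVP in the gas phase, in enthalpy, between the minima at the two ends of the path.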